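Notes on this step, structures first: `CC(=O)[CH:5]=[N+:9]=[N-:6].C[C:1]#[C:4]c1ccco1>>CC(=O)[C@H:5]1[N:9]=[N:6][C:4](c2ccco2)=[C:1]1C`.

The forecaster thought at once that the diazo carbon C5 and the end nitrogen N6 would add across the triple bond between C1 and C4 and close a five-membered ring in one transition state. As drawn, from left to right, this step is a 1,3-dipolar cycloaddition of a diazo compound to an alkyne. Partner A is `CC(=O)[CH:5]=[N+:9]=[N-:6]`, which bears C5, N6 and N9, and partner B is `C[C:1]#[C:4]c1ccco1`, which bears C1 and C4.

Reading the drawing: C5 carries the acetyl group and one hydrogen, C4 carries the furyl ring, and C1 carries a methyl group. N9 links C5 to N6. Two bonds form, C5-C1 and N6-C4, and the new ring runs C5, N9, N6, C4, C1.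

The forecaster reasoned that the acetyl group on C5 would pull electron density out of the dipole and lower its empty orbital. It reasoned that the main interaction should then be the filled orbital of the alkyne feeding into the dipole. The furyl ring on C4 was thought to act as a donor and to push the largest filled-orbital coefficient onto C1. The forecaster concluded that C5 should pair with C1, and that C5-C1 would be the bond further along at the transition state. The forecaster expected N6-C4 to stay clearly longer, since it would join the less reactive nitrogen end to a carbon shielded by the furyl ring. The forecaster judged that the methyl on C1 would resist the forming of the shorter bond, and that the furyl ring would have to rotate toward the plane of the new ring. It reasoned that both costs would add to the barrier. It argued that bending both partners would move the geometry toward the midpoint of the path, and it concluded that the transition state would be central.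

Now the calculation. The path has a single stage. Its saddle point holds the reacting atoms in a ring of five atoms.

Take the bond from the diazo carbon to the alkyne carbon with the methyl group: the optimised structure has a C5-C1 distance of 2.24 Å at the transition state. The forecast of 2.20 Å for C5-C1 was 0.04 Å too short, which counts as a hit. Then comes a C5-C1 distance of 1.50 Å at the product end of the path.

On the nitrogen side the structure shows an N6-C4 distance of 2.26 Å at the transition state. The forecast of 2.52 Å for N6-C4 was 0.26 Å too long. The finished ring carries an N6-C4 distance of 1.43 Å at the product end of the path.

How far have these bonds come? Bond orders are Wiberg bond orders in the IAO basis and charges are IAO charges, at B3LYP-D3(BJ)/def2-SVP. The bond order of C5-C1 at the transition state, 0.31, and that of N6-C4, 0.28, are about the same. Inside the old frameworks the calculation has C5-N9 with a bond order of 1.25 at the transition state, C1-C4 with a bond order of 2.35 and N9-N6 with a bond order of 2.30. C5-C1 stands at 31% of its change in bond order, and N6-C4 stands at 26% of its change in bond order. On average the two forming bonds stand at 28% of their change in bond order. The blind forecast that the transition state would be central does not hold: this is an early transition state.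

Now the frontier orbitals: the gap from the HOMO of partner A to the LUMO of partner B at B3LYP-D3(BJ)/def2-SVP, 6.3 eV, is larger than the gap from the HOMO of partner B to the LUMO of partner A at B3LYP-D3(BJ)/def2-SVP, 3.7 eV. Charge moves as well. Partner A has given up 0.07 e of charge at the transition state, and partner B has taken up 0.07 e of charge at the transition state. The forecast that the alkyne would feed into the dipole fits the orbital gaps, but does not hold for the net charge, which moves the other way.

On to the energy. Energies are given in electronic energy at ωB97M-V/def2-TZVP//B3LYP-D3(BJ)/def2-SVP in the gas phase and a barrier is counted from the complex of the two partners, unless something else is named. Bending the two partners into shape has its price. The electronic distortion energy of partner A at B3LYP-D3(BJ)/def2-SVP in the gas phase, 20.2 kcal/mol, is larger than that of partner B, 14.0 kcal/mol. Over the whole step the calculation has a reaction energy of -40.9 kcal/mol at ωB97M-V/def2-TZVP//B3LYP-D3(BJ)/def2-SVP in the gas phase, in electronic energy, between the minima at the two ends of the path.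

Now the climb from the complex. One set of structures, the saddle point and the minima on both sides as optimised at B3LYP-D3(BJ)/def2-SVP, gives a barrier in electronic energy above the complex of the two partners in the gas phase of 25.7 kcal/mol at B3LYP-D3(BJ)/def2-SVP, 24.1 kcal/mol at PBE0-D3(BJ)/def2-SVP, 27.8 kcal/mol at ωB97X-D/6-311+G(d,p), 27.6 kcal/mol at ωB97X-D/def2-SVP and 26.7 kcal/mol at ωB97M-V/def2-TZVP. The blind forecast of 17.0 kcal/mol for the barrier in electronic energy above the complex of the two partners at ωB97M-V/def2-TZVP//B3LYP-D3(BJ)/def2-SVP in the gas phase was 9.7 kcal/mol too low.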